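`[H]/N=[C:8](/[NH2:3])[C@H:5](C)[C:7]#C`

Four bonds carry this step. N3-C7 forms, C5-C7 breaks, C8-N3 breaks, and C5-C8 rises to a double bond. The whole change reads `[H]/N=[C:8](/[NH2:3])[C@H:5](C)[C:7]#C>>C[CH:5]=[C:8]=N.C#[C:7][NH2:3]`.

What does that mean for the molecule as drawn? In the reactant `[H]/N=[C:8](/[NH2:3])[C@H:5](C)[C:7]#C` the carbon C8 holds the amino nitrogen N3 and the carbon C5. C5 in turn holds a methyl group and the alkyne carbon C7. The amino group leaves C8 and arrives at C7, and the alkyne end leaves C5. One molecule becomes two: `C[CH:5]=[C:8]=N` keeps C5 and C8, and `C#[C:7][NH2:3]` keeps C7 and N3.

Which atoms have to meet at the saddle point? N3, C8, C5 and C7 are the reacting atoms, and at the transition state they form a ring of four atoms.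

Where do the structures come from? The saddle point and the minima on both sides of it were optimised once, and every other level is a single point on those structures. For what comes next, the level is B3LYP-D3(BJ)/def2-SVP in the gas phase and the energies are given in electronic energy, unless something else is named; a barrier is counted from the minimum at the reactant end of the path.

How does the number for the climb differ when another level evaluates the same structures? How does it differ when only the dispersion term is taken away? These questions stay open until the calculations speak.

The dispersion term is the nearest change to the geometry's own level. Here, at B3LYP-D3(BJ)/def2-SVP, in electronic energy, the D3(BJ) dispersion term moves the barrier, counted from the minimum at the reactant end of the path, by 0.6 kcal/mol, which counts as about the same.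

What does the next level do? According to the single points, in electronic energy in the gas phase, the change from B3LYP-D3(BJ)/def2-SVP to M06-2X/def2-TZVP//B3LYP-D3(BJ)/def2-SVP raises the barrier, counted from the minimum at the reactant end of the path, by 4.8 kcal/mol.

And the remaining level? There, in electronic energy in the gas phase, the change from B3LYP-D3(BJ)/def2-SVP to ωB97M-V/def2-TZVP//B3LYP-D3(BJ)/def2-SVP raises the barrier, counted from the minimum at the reactant end of the path, by 5.4 kcal/mol.

How high, then, is the barrier of the four-atom exchange under each name? For the geometry's own level the calculation finds a barrier of 91.2 kcal/mol in electronic energy above the minimum at the reactant end of the path at B3LYP-D3(BJ)/def2-SVP in the gas phase. With the dispersion term left out, the computed value is a barrier of 91.7 kcal/mol in electronic energy above the minimum at the reactant end of the path at B3LYP/def2-SVP//B3LYP-D3(BJ)/def2-SVP in the gas phase. The third level yields a barrier of 96.0 kcal/mol in electronic energy above the minimum at the reactant end of the path at M06-2X/def2-TZVP//B3LYP-D3(BJ)/def2-SVP in the gas phase. The fourth comes out with a barrier of 96.6 kcal/mol in electronic energy above the minimum at the reactant end of the path at ωB97M-V/def2-TZVP//B3LYP-D3(BJ)/def2-SVP in the gas phase.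

What separates the two fragments from the reactant in energy? The same order of levels is kept. The step has a 38.0 kcal/mol reaction energy in electronic energy between the minima at the two ends of the path at B3LYP-D3(BJ)/def2-SVP in the gas phase. Next stands a 35.8 kcal/mol reaction energy in electronic energy between the minima at the two ends of the path at B3LYP/def2-SVP//B3LYP-D3(BJ)/def2-SVP in the gas phase. Then comes a 38.6 kcal/mol reaction energy in electronic energy between the minima at the two ends of the path at M06-2X/def2-TZVP//B3LYP-D3(BJ)/def2-SVP in the gas phase. The series closes with a 40.0 kcal/mol reaction energy in electronic energy between the minima at the two ends of the path at ωB97M-V/def2-TZVP//B3LYP-D3(BJ)/def2-SVP in the gas phase.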